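`C[C:6]#[N+:4][O-:3].CC/[CH:1]=[CH:9]/C=O`

Let us start with the bonds. C6-C9 forms and O3-C1 forms, and that is all the bond making there is. Nothing on the board has to break outright. What else do the drawings show? C6-N4, drawn triple in `C[C:6]#[N+:4][O-:3]`, is a double bond in the product. C9-C1, the double bond of `CC/[CH:1]=[CH:9]/C=O`, drops to a single bond. The methyl group stays on C6, the ethyl group stays on C1, and the aldehyde group stays on C9. We end at `CC[C@H:1]1[O:3][N:4]=[C:6](C)[C@@H:9]1C=O`, where C1, O3, N4, C6 and C9 are the ring members as drawn.

At the saddle point the reacting atoms form a ring of five atoms, and the aldehyde's carbonyl group is s-trans to the reacting double bond. The geometries come from B3LYP-D3(BJ)/def2-SVP: the saddle point's and those of the minima on both sides. Every other level we write up is a single point on those geometries.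

Now the questions for the board. How high is the barrier at the level that found the geometries? What do the two other levels give for the same step? By how much does each of them differ from the geometry's own level?

Here we fix our convention: what follows is electronic energy at B3LYP-D3(BJ)/def2-SVP in the gas phase wherever nothing else is named, with each barrier counted from the separated molecules.

For the geometry's own level we write a barrier in electronic energy above the separated molecules at B3LYP-D3(BJ)/def2-SVP in the gas phase that comes to 5.8 kcal/mol. Beside it we put the next level on our list, where the calculation has a barrier in electronic energy above the separated molecules at PBE0-D3(BJ)/def2-TZVP//B3LYP-D3(BJ)/def2-SVP in the gas phase that comes to 8.4 kcal/mol. The third entry in this column is a barrier in electronic energy above the separated molecules at ωB97X-D/6-311+G(d,p)//B3LYP-D3(BJ)/def2-SVP in the gas phase that comes to 11.0 kcal/mol.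

The reaction energies get a column of their own, in the same order of levels. We begin with a reaction energy of -37.8 kcal/mol in electronic energy between the separate, relaxed molecules of the two sides at B3LYP-D3(BJ)/def2-SVP in the gas phase. Then we note a reaction energy of -41.6 kcal/mol in electronic energy between the separate, relaxed molecules of the two sides at PBE0-D3(BJ)/def2-TZVP//B3LYP-D3(BJ)/def2-SVP in the gas phase. The column closes with a reaction energy of -42.0 kcal/mol in electronic energy between the separate, relaxed molecules of the two sides at ωB97X-D/6-311+G(d,p)//B3LYP-D3(BJ)/def2-SVP in the gas phase.

That leaves the shifts in the barrier against the geometry's own level, again in the same order. In electronic energy in the gas phase, the change from B3LYP-D3(BJ)/def2-SVP to PBE0-D3(BJ)/def2-TZVP//B3LYP-D3(BJ)/def2-SVP raises the barrier, counted from the separated molecules, by 2.6 kcal/mol. In electronic energy in the gas phase, the change from B3LYP-D3(BJ)/def2-SVP to ωB97X-D/6-311+G(d,p)//B3LYP-D3(BJ)/def2-SVP raises the barrier, counted from the separated molecules, by 5.2 kcal/mol.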